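Notes on one step, for later. The forecaster had the structures, the bonds that change, the level, the medium and the question; it saw no energy, no length, no bond order and no charge from the calculation.

The step as drawn: `C[N-:3][N+:9]#[C:6]C(F)(F)F.CC(=O)OCC[C:8]#[CH:1]>>CC(=O)OCC[c:8]1[c:6](C(F)(F)F)[n:9][n:3](C)[cH:1]1`. The step drawn here, read from left to right, is a 1,3-dipolar cycloaddition of a nitrile imine to an alkyne. Partner A is `C[N-:3][N+:9]#[C:6]C(F)(F)F`, which bears N3, C6 and N9, and partner B is `[CH:1]#[C:8]CCOC(C)=O`, which bears C1 and C8.

Reading the drawing first. Partner A is a chain of N3, N9 and C6, with a methyl group on N3 and the trifluoromethyl group on C6. N3 is drawn with the negative charge and N9 with the positive one. Partner B ends in the triple bond C8-C1: C1 carries the terminal hydrogen, and C8 carries a two-carbon chain capped by the ester group. Two bonds form, C6-C8 and N3-C1. They close a five-membered ring of N3, N9, C6, C8 and C1, which keeps the methyl group on N3, the trifluoromethyl group on C6 and the ester chain on C8. C6-N9 is drawn as a triple bond in partner A and C8-C1 as a triple bond in partner B, and the ring of the product shows neither.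

The forecaster reasoned that the trifluoromethyl group would pull on C6 and lower the empty orbital of partner A. It expected the filled pi orbital of partner B to push into that empty orbital. It expected the larger coefficient of partner B on the terminal carbon C1. The forecaster judged that pairing C6 with C8 and N3 with C1 would be the mismatched choice. It reasoned that the barrier should sit somewhat above that of the other orientation. It thought that partner A would react readily, and it judged the barrier from those two pulls.

For the lengths, the forecaster reasoned that the carbon end of partner A would be the more reactive end. It expected a shorter C6-C8 and a longer N3-C1 at the transition state, and it thought that the chain on C8 would keep C6-C8 from getting too short. The forecaster pictured both forming bonds as long against their final values and partner B as only slightly bent. It concluded that the transition state would be early.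

Now the calculation. The path has a single stage. The saddle point has the reacting atoms in a ring of five atoms and carries a single imaginary frequency of 367i cm-1. The motion along that mode is shared: C6-C8 makes up 51% of the stretching of the two forming bonds in the imaginary mode, and N3-C1 makes up 49% of the stretching of the two forming bonds in the imaginary mode.

Next, the geometry of the saddle point. The optimised structure has C6-C8 measuring 2.33 Å at the transition state; the forecast of 2.25 Å for C6-C8 was 0.08 Å too short, which counts as a hit. The other forming bond comes out as N3-C1 measuring 2.38 Å; the forecast of 2.45 Å for N3-C1 was 0.07 Å too long, which counts as a hit. The finished ring has C6-C8 measuring 1.42 Å at the product end of the path and N3-C1 measuring 1.36 Å.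

How far have the bonds come? One note on the scale: the bond orders are of Wiberg's kind, in the IAO basis and the charges are IAO charges, at B3LYP-D3(BJ)/def2-SVP. The saddle point holds C6-C8 with a bond order of 0.23 at the transition state and N3-C1 with a bond order of 0.21. C6-C8 has covered 18% of the way to its product bond order, and N3-C1 has covered 17% of the way to its product bond order. On average the two forming bonds stand at 17% of their change in bond order. Placing the saddle point on the path: the blind forecast that the transition state would be early holds: the transition state is early. For the pair of new bonds the calculation has a synchronicity of 0.97 at the transition state, and C6-C8 and N3-C1 are about equally far along at the transition state. The bonds of the partners stand at N9-N3 with a bond order of 1.53 at the transition state, C6-N9 with a bond order of 2.03 and C8-C1 with a bond order of 2.62.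

Frontier orbitals next: the gap from the HOMO of partner B to the LUMO of partner A at B3LYP-D3(BJ)/def2-SVP, 6.0 eV, is smaller than the gap from the HOMO of partner A to the LUMO of partner B at B3LYP-D3(BJ)/def2-SVP, 7.3 eV. On charge flow between the two molecules, partner A has given up 0.03 e of charge at the transition state, and partner B has taken up 0.03 e of charge at the transition state.

Then the energies. What follows is electronic energy at ωB97M-V/def2-TZVP on geometries from B3LYP-D3(BJ)/def2-SVP in the gas phase wherever nothing else is named, with each barrier counted from the separated molecules. What does it cost to bend the two molecules into their saddle-point shapes? The electronic distortion energy of partner A at B3LYP-D3(BJ)/def2-SVP in the gas phase, 11.5 kcal/mol, is larger than that of partner B, 7.5 kcal/mol. Facing that bill stands an electronic interaction energy of -17.7 kcal/mol between the two distorted partners at the transition state at B3LYP-D3(BJ)/def2-SVP in the gas phase. Over the whole step there is a reaction energy in electronic energy between the separate, relaxed molecules of the two sides at ωB97M-V/def2-TZVP//B3LYP-D3(BJ)/def2-SVP in the gas phase that comes to -117.7 kcal/mol.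

The climb remains. The computed path arrives at a barrier in electronic energy above the separated molecules at ωB97M-V/def2-TZVP//B3LYP-D3(BJ)/def2-SVP in the gas phase that comes to 7.5 kcal/mol. The blind forecast of 13.0 kcal/mol for the barrier in electronic energy above the separated molecules at ωB97M-V/def2-TZVP//B3LYP-D3(BJ)/def2-SVP in the gas phase was 5.5 kcal/mol too high.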